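In `C[C:4]1=[C:8](C(F)(F)F)[CH2:7][C:2](=O)[O:5][CH2:9]1>>C[C:4]([C:8](C(F)(F)F)=[CH2:7])=[CH2:9].O=[C:2]=[O:5]`, a methyl group stands on C4 and a trifluoromethyl group on C8, the two carbons of the ring double bond, while C7 and C9 are methylene carbons and C2 is the carbonyl carbon of the ester group. The step drawn here, read from left to right, is a retro-hetero-Diels-Alder loss of carbon dioxide from a 3,6-dihydro-2-pyranone to a diene. The left side holds one molecule, `C[C:4]1=[C:8](C(F)(F)F)[CH2:7][C:2](=O)[O:5][CH2:9]1`, a six-membered cyclic ester with one oxygen atom in its ring. The right side holds two molecules: the open-chain diene `[CH2:9]=[C:4](C)[C:8](=[CH2:7])C(F)(F)F` and carbon dioxide, `O=[C:2]=[O:5]`. Two single bonds of the ring are gone on the product side. C7-C2 breaks, between a methylene carbon and the carbonyl carbon. C9-O5 breaks, between the other methylene carbon and the ring oxygen. Each new double bond on the product side lies between two atoms already joined in the ring. C7-C8 rises to a double bond, and C4-C9 rises to a double bond; C7 and C9 are the two methylene ends of the diene. C8-C4 drops to a single bond and becomes the link between the two double bonds of the diene. O5-C2 rises to a double bond, and O5 becomes the second oxygen atom on C2 in carbon dioxide. Everything here is at B3LYP-D3(BJ)/def2-SVP in the gas phase, the geometries and harmonic frequencies too; both reaction energies are taken between the separate, relaxed molecules of the two sides, the reactant side's energy being taken off the product side's; the class is one in which one molecule becomes two; 298.15 K, every species an ideal gas at 1 atm. This step's reaction energy: 3.1 kcal/mol in electronic energy, -10.2 kcal/mol in free energy; the correction is -13.3 kcal/mol. -10.9 kcal/mol is the entropy term by itself: splitting one molecule into two trades vibration for translation and rotation; the rest of the correction, -2.4 kcal/mol, is zero-point energy and thermal enthalpy. For the 8,144 computed steps of whatever class in which one molecule becomes two, the largest with 24 non-hydrogen atoms, around a median of -15.1 kcal/mol, four in five of the corrections lie from -17.1 kcal/mol to -13.3 kcal/mol; a step of an unknown class can go by this: take 15.1 kcal/mol off its electronic reaction energy, give or take 2.0 kcal/mol. The margin is too narrow for some kinds of splitting, though, which take off about 18 kcal/mol. Within the class, over 492 counted steps, the correction has its median at -14.5 kcal/mol; -15.2 kcal/mol to -13.7 kcal/mol holds four of five; this step's own correction lies over that range. The reaction energy in free energy of a further step of this class is estimated by its electronic reaction energy less 14.5 kcal/mol, the margin being 0.8 kcal/mol, that range's farthest reach from its median; the two margins come from how far the corrections scatter; the error of the level itself is in neither. On this step the coarser rule gives -12.0 kcal/mol against -10.2 kcal/mol computed: 1.8 kcal/mol apart, inside the coarser rule's margin of 2.0 kcal/mol. With the class's median instead, 3.1 kcal/mol less 14.5 kcal/mol makes -11.4 kcal/mol, 1.2 kcal/mol away from the computed -10.2 kcal/mol, outside the class's margin of 0.8 kcal/mol; here the class's rule comes nearer.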